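`CS(=O)(=O)[C:5]([CH:7]=[CH2:3])=[CH2:1].O=C[CH:6]=[CH2:2]`

The one change between the two reactions sits on C6: the formyl member has a formyl group there, the nitro member a nitro group. The partners are `[CH2:2]=[CH:6]C=O` and `[CH2:2]=[CH:6][N+](=O)[O-]`. The formyl group is joined to C6 through carbon; the nitro group is joined through a nitrogen drawn with a formal positive charge, and one of its oxygens is drawn with a formal negative charge. The diene is `[CH2:3]=[CH:7][C:5](=[CH2:1])S(C)(=O)=O` in both members, with its sulfonyl group on C5 and its two ends at C1 and C3.

C6 is a reacting atom. It gains a bond when C3-C6 forms, and its neighbour C2 gains one when C1-C2 forms. The varied group therefore stands directly on an atom that gains a bond, and one atom away from the other new bond.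

That placing opens several questions. What does the exchange of groups do to the barrier? Does C3-C6, the bond at the substituted carbon, respond to it, or does C1-C2? Does the charge on C6 respond?

What follows is electronic energy at ωB97M-V/def2-TZVP on geometries from B3LYP-D3(BJ)/def2-SVP in the gas phase wherever nothing else is named, with each barrier counted from the separated molecules. The members are compared by their exo transition states, and the endo ones are left out. In the calculation, from the nitro member to the formyl member the barrier in electronic energy above the separated molecules at ωB97M-V/def2-TZVP//B3LYP-D3(BJ)/def2-SVP in the gas phase goes up by 1.2 kcal/mol, from 13.0 kcal/mol to 14.2 kcal/mol.

The next questions concern the transition states themselves. By bond order is meant the Wiberg bond order in the IAO basis, by charge the IAO charge, at B3LYP-D3(BJ)/def2-SVP. Along the path, the transition state is early in both members.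

How has C3-C6 come along beside C1-C2 in each member? At the transition state of the formyl member, C1-C2 is further along than C3-C6, and at the transition state of the nitro member, C3-C6 is less advanced than C1-C2.

Setting the two members side by side, what of the shares of bond change and the charges on the reacting carbons away from the group? The two members are about the same in the share of its change in bond order that C3-C6 has made, the share of its change in bond order that C1-C2 has made, the charge on C3, the charge on C1 and the charge on C2, all at the transition state.

That leaves C6, the atom that carries the group. The charge on C6 at the transition state of the nitro member, -0.10 e, is more positive than that at the transition state of the formyl member, -0.18 e.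

The step ends in a six-membered ring in both members. C7-C5 rises to a double bond, while C3-C7, C5-C1 and C6-C2 each drop to a single bond. For these two ends of the step, the reaction energy in electronic energy between the separate, relaxed molecules of the two sides at ωB97M-V/def2-TZVP//B3LYP-D3(BJ)/def2-SVP in the gas phase for the formyl member, -49.6 kcal/mol, is higher than that for the nitro member, -54.3 kcal/mol.

The calculation also holds a second pair of barriers, and there the barrier in electronic energy above the separated molecules at B3LYP-D3(BJ)/def2-SVP in the gas phase for the nitro member, 5.9 kcal/mol, is lower than that for the formyl member, 7.1 kcal/mol.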